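In `c1(N(C)CC[N:1](C)C)onc2c1C(/C(=N\c1ccccc1)C=C2O)=O.C[CH2:3][Br:4]>>c1cc(/N=C2\C(c3c(noc3N(CC[N+:1](C)([CH2:3]C)C)C)C(=C2)O)=O)ccc1.[Br-:4]`, the nitrogen N1 carries two methyl groups and a two-carbon chain. That chain links it to a second amine nitrogen, which bears a methyl group and the fused ring system of the substrate. The carbon C3 is the methylene carbon of the bromoethane, with a methyl group and Br4 on it. In the product, N1 bears four carbon groups and a formal positive charge, and Br4 is a bromide anion. One bond forms and one breaks: N1-C3 forms, C3-Br4 breaks. In kind, the step is an SN2 attack on an alkyl halide by a tertiary amine.

How high is the saddle point between these two sides? In which kind of energy is that height given, and from which zero is it counted? Throughout, gas-phase electronic energy is meant, measured from the separate molecules, unless said otherwise. Behind the coordinates and energies stands OrbMol v2 (a neural network potential). For the substrate and the bromoethane, the computation finds a 23.4 kcal/mol barrier, in electronic energy, above the separated molecules. The path was traced from a single initial conformer.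

The next kind of energy is free energy. The treatment of low modes after Grimme gives each vibration an entropy between that of a harmonic oscillator and that of a free rotor, closer to the rotor the softer the vibration, while zero-point energy and enthalpy stay harmonic. In free energy (1 atm, 298 K, Grimme's treatment of low modes), the barrier counted from the isolated molecules lies 14.9 kcal/mol above its value in electronic energy. The step then carries a 38.3 kcal/mol barrier, in free energy, above the separate molecules.

There remains the zero. The substrate and the bromoethane also form a bound pair, and a barrier can be counted from that pair. From the complex of the two partners the electronic barrier is 4.9 kcal/mol higher than from the separated molecules. On this zero the step has a 28.3 kcal/mol barrier, in electronic energy, above the two partners' complex. The free-energy counterpart is a 30.5 kcal/mol barrier, in free energy, above the complex of both partners. The potential aims to copy ωB97M-V with def2-TZVPD.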